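`O=C(NO)c1cc2n(c1)C[CH2:5][N:1]([C:3]([c:2]1cc3ccccc3[nH]1)=[O:6])[CH2:4]2`

We begin at the whiteboard with the neighbours of C3-N1: C3 carries O6 and the indole, attached at C2, while N1 carries the methylene groups C4 and C5, both tied into the ring fused to the pyrrole. On the board we have `O=C(NO)c1cc2n(c1)C[CH2:5][N:1]([C:3]([c:2]1cc3ccccc3[nH]1)=[O:6])[CH2:4]2`. The motion is a turn around the carbon-nitrogen bond of a tertiary amide. The arrow goes around C3-N1, and the hydroxamic acid on the pyrrole sits at the far end of the ring system. The origin of energies and coordinates is OrbMol v2, which is a neural network potential.

The forecaster, given only the drawing and the motion, reasoned that C4 and C5 were both methylene groups tied back into the ring, alike in size, and that the two rotamers ought to lie close in energy. The barrier, it judged, came mainly from losing the donation of the nitrogen lone pair into the carbonyl as the plane twisted. It thought the electron-rich indole competed for the carbonyl, weakening the amide resonance and taking over conjugation in the twisted form, which put the barrier below that of a simple dialkyl acetamide. Crowding between the indole and the ring methylene in the starting form pushed the same way, it reasoned. The indole hydrogen near O6 seemed likely to help at both the minimum and the saddle and to cancel out. At the saddle it pictured N1 pyramidalising and the axis losing its partial double bond and stretching.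

Now we wipe the arrow and write the calculation beside the forecast. The measure is gas-phase electronic energy, from the starting form. The rotation costs a barrier of 10.4 kcal/mol. The barrier belongs to one starting conformer. On the barrier the forecaster said 14.0 kcal/mol, which is 3.6 kcal/mol too high. We now compare the two ends of the path. The end minus the start is 0.2 kcal/mol, too little to call one the lower. In the first minimum C4 stands on the side of O6, and in the second minimum C5 does.

Next we follow each methylene group around the axis, writing its torsion against O6 in a column of its own. In the first minimum the torsion angle O6-C3-N1-C5 is about 155°, at the saddle point 61°, in the second minimum about 15°. The torsion O6-C3-N1-C4 is about -5° in the first minimum, -60° in the transition state and about -170° in the second minimum. At the transition state both groups on N1 lean toward O6, one on each face of the carbonyl plane.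

We move our chalk to the axis itself. C3-N1 is 1.36 Å in the first minimum, 1.44 Å at the saddle point and 1.36 Å in the second minimum. For the axis at the saddle point the forecast stood at 1.45 Å, 0.01 Å too long. Then we sketch the three bonds at N1. At the transition state the total of the bond angles around N1 comes to about 330°; it is 357° in the first minimum and 360° in the second minimum. We also mark the carbonyl on the board. At the saddle point C3-O6 comes to 1.21 Å; it is 1.22 Å in the first minimum and 1.22 Å in the second minimum. Finally we look across C3 to the indole. C3-C2 moves from 1.48 Å through 1.46 Å in the transition structure to 1.48 Å. The group joined through C3-C2 turns as well. The potential aims to copy ωB97M-V with def2-TZVPD. We finish with a note in the corner of the board about the map we have drawn. Just one of the two paths over the top was calculated.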